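`[CH2:2]=[S+:4][O-:6].C[C:9](C)=[CH:1]c1cccnc1>>C[C:9]1(C)[O:6][S:4][CH2:2][C@@H:1]1c1cccnc1`

`[CH2:2]=[S+:4][O-:6].C[C:9](C)=[CH:1]c1ncco1>>C[C:9]1(C)[O:6][S:4][CH2:2][C@@H:1]1c1ncco1`

One class holds both reactions shown: taken from left to right as drawn, either one is a 1,3-dipolar cycloaddition of a sulfine (a thiocarbonyl oxide) to an alkene.

The single change between the two reactions is the group on C1: the 3-pyridyl member carries a pyridine ring joined through a carbon one atom removed from the ring nitrogen, the oxazol-2-yl member an oxazole ring joined through the carbon that stands between ring nitrogen and ring oxygen. Each left-hand side holds two molecules. One is the sulfine, in which the methylene carbon C2 is double-bonded to S4, and S4, with a positive formal charge, is bonded to O6, with a negative one. The other is an alkene, with C1 double-bonded to C9; C9 bears two methyl groups, C1 one hydrogen and the ring group. Each right-hand side holds one neutral molecule with a five-membered ring, in which C1 is bonded to C2 and C9, and S4 to C2 and O6. Two bonds are new on that side: C2-C1 and O6-C9. C2-S4 drops to a single bond, and C1-C9 drops to a single bond; the formal charges on S4 and O6 are gone. The changed group sits on C1 on both sides of each reaction: directly on an atom of C2-C1 and C1-C9, and next to C9, the carbon of O6-C9.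

Lower means further towards the negative; at 1.0 kcal/mol or less apart, two reaction energies are too close to call; the level B3LYP-D3(BJ)/def2-SVP and the gas phase are common to the four reaction energies; for both members the reaction energy is taken between the separate, relaxed molecules of the two sides, right-hand side less left-hand side; the four numbers rest on the structures optimised at B3LYP-D3(BJ)/def2-SVP, on which the harmonic frequencies are computed at the same level; free energy is meant at 298.15 K, with each molecule as an ideal gas at 1 atm; where two molecules become one, the free motion of two is traded for vibration in one, and the entropy so lost puts the reaction energy in free energy above the electronic one. For the reaction energy in electronic energy the calculation returns -46.4 kcal/mol for the 3-pyridyl member and -42.8 kcal/mol for the oxazol-2-yl member; the two differ by 3.6 kcal/mol, with the 3-pyridyl member the lower. In free energy, -27.8 kcal/mol is computed as the reaction energy of the 3-pyridyl member, -24.6 kcal/mol as that of the oxazol-2-yl member; the difference comes to 3.2 kcal/mol, and the lower value belongs to the 3-pyridyl member. Run the oxazol-2-yl member's reaction forwards and the 3-pyridyl member's backwards, on paper: the energy of that exchange is the oxazol-2-yl member's reaction energy less the 3-pyridyl member's. Between electronic energy and free energy the shifts in reaction energy are +18.6 kcal/mol for the 3-pyridyl member, +18.2 kcal/mol for the oxazol-2-yl member; that takes the difference from +3.6 kcal/mol to +3.2 kcal/mol: a change of 0.4 kcal/mol. From 376 reactions of this class 480 pairs were formed and counted: signs aside, the median is 18.6 kcal/mol for a reaction energy's shift and 0.5 kcal/mol for a difference's change, and 1.0 kcal/mol bounds the change in eight pairs out of ten; of 374 pairs with a lower member in electronic energy, that member is still the lower in free energy in 337, the other one in none, and the call is too close in 37; that count includes this pair. Looking ahead to the next pair of this class, carry the difference in electronic energy over unchanged; eight times out of ten the difference in free energy lies within 1.0 kcal/mol of that; in 337 of the 374 ranked pairs the lower member stays the same; single reaction energies are shifted at least twice as much, 18.6 kcal/mol against 0.5 kcal/mol in the median; agreement between the two settings is counted; the accuracy of the harmonic treatment is a separate matter. Held against that rule, this pair's difference changes by 0.4 kcal/mol, within the rule's 1.0 kcal/mol; in electronic energy as in free energy, the lower reaction energy belongs to the 3-pyridyl member.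

How often such an estimate holds was counted on some computed cases of the class; for further cases it may hold less often.

Oxidised sulfur needs a larger basis than def2-SVP. With the geometries unchanged, a better level, ωB97M-V/def2-TZVP, gives electronic reaction energies of -38.5 kcal/mol for the 3-pyridyl member and -36.3 kcal/mol for the oxazol-2-yl member.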